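Question: how high is the barrier of the step `CC[C:1](=[O:6])/[C:3](Cl)=[C:8](/C)[O:9][C:4](C)=O>>CC/[C:1]([O:6][C:4](C)=O)=[C:3](\Cl)[C:8](C)=[O:9]`, and how far does that number differ from one level of theory to another on the same set of optimised structures?

The bond O6-C4 has to form and the bond O9-C4 has to break. C4 is the carbonyl carbon of the acetyl group: it is bound to O9 on the left and to O6 on the right, and it keeps its methyl group and its own carbonyl oxygen throughout. The chain between the two oxygens rearranges its bonds around that exchange. C1-C3 rises to a double bond and C8-O9 rises to a double bond; O6-C1 drops to a single bond and C3-C8 drops to a single bond. C1 carries the ethyl group, C3 the chlorine and C8 the methyl group. On the left, O6 is the ketone oxygen on C1 and O9 the ester oxygen on C8. On the right these roles are exchanged, with O6 the ester oxygen on C1 and O9 the ketone oxygen on C8. Both sides therefore hold the same set of drawn groups: a ketone, a carbon-carbon double bond bearing the chlorine, and an enol ester. The step drawn here, read from left to right, is a 1,5-shift of an acyl group between the two oxygens of an enol ester of a 1,3-dicarbonyl compound.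

The saddle point and the minima on both sides were optimised at B3LYP-D3(BJ)/def2-SVP, and every other level in this answer is a single point on those geometries. Three questions are open. How high is the barrier at the level of the geometries? What barrier does each of the other levels give? And what reaction energy belongs to each level? Unless something else is named, an energy here is an electronic energy at B3LYP-D3(BJ)/def2-SVP in the gas phase, and a barrier is counted from the reactant at its lowest located minimum.

To get across, the step has to pass a barrier of 12.9 kcal/mol in electronic energy above the reactant at its lowest located minimum at B3LYP-D3(BJ)/def2-SVP in the gas phase. Next in line, the same saddle point carries a barrier of 17.2 kcal/mol in electronic energy above the reactant at its lowest located minimum at M06-2X/6-31G(d)//B3LYP-D3(BJ)/def2-SVP in the gas phase. The second basis set of that name gives a barrier of 17.2 kcal/mol in electronic energy above the reactant at its lowest located minimum at M06-2X/def2-TZVP//B3LYP-D3(BJ)/def2-SVP in the gas phase. A further single point yields a barrier of 13.2 kcal/mol in electronic energy above the reactant at its lowest located minimum at PBE0-D3(BJ)/def2-SVP//B3LYP-D3(BJ)/def2-SVP in the gas phase. The remaining pair of single points begins with a barrier of 14.9 kcal/mol in electronic energy above the reactant at its lowest located minimum at ωB97X-D/6-311+G(d,p)//B3LYP-D3(BJ)/def2-SVP in the gas phase. It closes with a barrier of 15.7 kcal/mol in electronic energy above the reactant at its lowest located minimum at ωB97X-D/def2-SVP//B3LYP-D3(BJ)/def2-SVP in the gas phase.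

Now the two sides of the step, with the levels in the same order. The calculation assigns the step as drawn a reaction energy in electronic energy between the separate, relaxed molecules of the two sides at B3LYP-D3(BJ)/def2-SVP in the gas phase that comes to 0.1 kcal/mol. The next single point returns a reaction energy in electronic energy between the separate, relaxed molecules of the two sides at M06-2X/6-31G(d)//B3LYP-D3(BJ)/def2-SVP in the gas phase that comes to 0.2 kcal/mol. Its partner with the second basis set returns a reaction energy in electronic energy between the separate, relaxed molecules of the two sides at M06-2X/def2-TZVP//B3LYP-D3(BJ)/def2-SVP in the gas phase that comes to 0.4 kcal/mol. After these stands a reaction energy in electronic energy between the separate, relaxed molecules of the two sides at PBE0-D3(BJ)/def2-SVP//B3LYP-D3(BJ)/def2-SVP in the gas phase that comes to 0.5 kcal/mol. The remaining pair opens with a reaction energy in electronic energy between the separate, relaxed molecules of the two sides at ωB97X-D/6-311+G(d,p)//B3LYP-D3(BJ)/def2-SVP in the gas phase that comes to 0.1 kcal/mol. It ends with a reaction energy in electronic energy between the separate, relaxed molecules of the two sides at ωB97X-D/def2-SVP//B3LYP-D3(BJ)/def2-SVP in the gas phase that comes to 0.3 kcal/mol.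

How far does each barrier lie from the number at the level of the geometries? Taking the levels in the same order once more, set against B3LYP-D3(BJ)/def2-SVP, M06-2X/6-31G(d)//B3LYP-D3(BJ)/def2-SVP raises the barrier, counted from the reactant at its lowest located minimum, by 4.3 kcal/mol, both in electronic energy in the gas phase. For the second basis set of that name, set against B3LYP-D3(BJ)/def2-SVP, M06-2X/def2-TZVP//B3LYP-D3(BJ)/def2-SVP raises the barrier, counted from the reactant at its lowest located minimum, by 4.2 kcal/mol, both in electronic energy in the gas phase. In the next case, set against B3LYP-D3(BJ)/def2-SVP, PBE0-D3(BJ)/def2-SVP//B3LYP-D3(BJ)/def2-SVP moves the barrier, counted from the reactant at its lowest located minimum, by 0.3 kcal/mol, which counts as about the same, both in electronic energy in the gas phase. For the remaining pair, set against B3LYP-D3(BJ)/def2-SVP, ωB97X-D/6-311+G(d,p)//B3LYP-D3(BJ)/def2-SVP raises the barrier, counted from the reactant at its lowest located minimum, by 2.0 kcal/mol, both in electronic energy in the gas phase. Finally, set against B3LYP-D3(BJ)/def2-SVP, ωB97X-D/def2-SVP//B3LYP-D3(BJ)/def2-SVP raises the barrier, counted from the reactant at its lowest located minimum, by 2.8 kcal/mol, both in electronic energy in the gas phase.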